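The methyl member is `CCC[C:4](=[O:7])[CH:2]=[C:8]=[O:6].C[C:10]#[CH:5]>>CCC[c:4]1[o:7][c:10](C)[cH:5][c:8](=[O:6])[cH:2]1`, and the methoxy member is `CCC[C:4](=[O:7])[CH:2]=[C:8]=[O:6].CO[C:10]#[CH:5]>>CCC[c:4]1[o:7][c:10](OC)[cH:5][c:8](=[O:6])[cH:2]1`.

The two reactions drawn here belong to one class: read from left to right, each is a [4+2] cycloaddition of an alpha-oxoketene with an alkyne to a 4H-pyran-4-one.

What stays the same in both reactions is the alpha-oxoketene, in which C4 carries a propyl chain and the carbonyl oxygen O7 and is joined to C2, and C2 is doubly bonded to the ketene carbon C8, which bears O6. In the methyl member and in the methoxy member alike, this molecule meets a terminal alkyne through the triple bond C10-C5, where C5 carries a hydrogen. Two bonds form in each reaction: O7-C10 and C8-C5. None breaks. Within the chain O7, C4, C2, C8 the drawing shifts its double bonds: O7-C4 drops to a single bond, C2-C8 drops to a single bond, and C4-C2 rises to a double bond, while C10-C5 goes from triple to double. The one group that differs stands on C10: a methyl group in the methyl member, a methoxy group, attached through its oxygen, in the methoxy member. It sits directly on an atom that gains a bond, the atom that receives O7. Each product contains a six-membered ring holding O7, with O6 as the carbonyl oxygen on C8, the propyl chain on C4 and the varied group on C10.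

Gaps of 1.0 kcal/mol or less are left uncalled; both members' barriers are counted from the separated molecules; every barrier below is an electronic energy at B3LYP-D3(BJ)/def2-SVP; no structure is optimised anew in the solvent model: the geometries are the gas-phase ones.

For the methyl member the barrier in the gas phase is 12.2 kcal/mol, for the methoxy member it is 3.2 kcal/mol; the gap is 9.0 kcal/mol, and the lower barrier is the methoxy member's.

In a conductor-like polarizable continuum model of acetonitrile, the methyl member has a barrier of 15.0 kcal/mol and the methoxy member one of 6.3 kcal/mol: the methoxy member has the lower barrier, by 8.7 kcal/mol.

The methyl member's barrier moves by +2.8 kcal/mol from the gas phase to the conductor-like model of acetonitrile, the methoxy member's by +3.1 kcal/mol; taken as the methoxy member's barrier less the methyl member's, the gap is -9.0 kcal/mol in the gas phase and -8.7 kcal/mol in the conductor-like model of acetonitrile, a move of 0.3 kcal/mol.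

Taking the counted pairs of the class together, 299 pairs of 216 reactions, a single barrier moves by a median of 2.6 kcal/mol, the gap of a pair by a median of 0.4 kcal/mol, signs left aside; eight of ten gaps stay within 0.7 kcal/mol; among the 196 pairs with a called gap in the gas phase the order is the same in the conductor-like model of acetonitrile for 170, the other way round for 2 and too close to call for 24; this pair is one of those counted.

When a further pair of the class is taken up, the gap in the conductor-like model of acetonitrile is estimated as the gap in the gas phase, plus or minus 0.7 kcal/mol in eight cases of ten; a single barrier is another matter: its median move, 2.6 kcal/mol, is at least twice the gap's, 0.4 kcal/mol; the 0.7 kcal/mol comes from the spread of the gaps' moves and says nothing of the error of the continuum model.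

For this pair the gap's move is 0.3 kcal/mol: within the 0.7 kcal/mol that covers eight cases of ten; the methoxy member has the lower barrier in the gas phase and in the conductor-like model of acetonitrile alike: the order holds.

How often such an estimate holds was counted on some computed cases of the class; for further cases it may hold less often.

Outside that comparison, on the same geometries, the more reliable ωB97M-V/def2-TZVP gives gas-phase barriers of 19.7 kcal/mol for the methyl member and 10.7 kcal/mol for the methoxy member.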